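What does replacing the propanoyl group with an oxazol-2-yl group do to this reaction at the alkyne?

In `CC(C)(c1ncco1)[C:7]#[CH:4].C[S:6][OH:3]>>CC(C)(c1ncco1)/[CH:7]=[CH:4]/[S@@:6](C)=[O:3]`, C7-H3 and C4-S6 form, and O3-H3 breaks. H3 moves from O3 to the inner alkyne carbon C7, while S6 attaches to the terminal carbon C4. That drawing shows the oxazol-2-yl member, `C#CC(C)(C)c1ncco1` with its partner `CSO`. The propanoyl member has `C#CC(C)(C)C(=O)CC` and the same partner.

Now look at where the two differ. C7 is bonded to a carbon that carries two methyl groups, and that carbon also carries the varied group. The oxazol-2-yl group is a five-membered ring, and the propanoyl group is attached through its carbonyl carbon. The change therefore sits on the carbon next to C7, and that carbon keeps all its bonds.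

What does this do to the barrier? At the transition state, how far has each bond come in each member? And where does the step end?

Energies come in here. The setting, unless another is named: electronic energy, ωB97M-V/def2-TZVP//B3LYP-D3(BJ)/def2-SVP, the gas phase; a barrier is measured from the separated molecules. In the calculation, going from the propanoyl member to the oxazol-2-yl member lowers the barrier in electronic energy above the separated molecules at ωB97M-V/def2-TZVP//B3LYP-D3(BJ)/def2-SVP in the gas phase by 1.8 kcal/mol, from 15.4 kcal/mol to 13.6 kcal/mol.

Next, the transition states. Bond orders are Wiberg bond orders in the IAO basis and charges are IAO charges, at B3LYP-D3(BJ)/def2-SVP. The varied group stands beside C7, and C7 receives H3. The bonds to ask about next are C7-H3 and O3-H3. At the transition state of the propanoyl member, O3-H3 and C7-H3 are about equally far along. Turning to the other member, O3-H3 and C7-H3 are about equally far along at the transition state of the oxazol-2-yl member.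

What about C4-S6, and the charges on the reacting atoms? Setting the members side by side, the two members are about the same in the mean share of their change in bond order that the three forming and breaking bonds have made, the charge on C7, the charge on C4, the charge on S6, the charge on O3, the charge on H3 and the synchronicity, all at the transition state.

The step ends in `C[S@@](=O)/C=C/C(C)(C)c1ncco1` for the oxazol-2-yl member and `CCC(=O)C(C)(C)/C=C/[S@](C)=O` for the propanoyl member. For these two products, the reaction energy in electronic energy between the separate, relaxed molecules of the two sides at ωB97M-V/def2-TZVP//B3LYP-D3(BJ)/def2-SVP in the gas phase for the propanoyl member, -30.4 kcal/mol, is higher than that for the oxazol-2-yl member, -32.8 kcal/mol.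

Another pair of barriers stands beside the first: the barrier in electronic energy above the separated molecules at B3LYP-D3(BJ)/def2-SVP in the gas phase for the propanoyl member, 8.6 kcal/mol, and that for the oxazol-2-yl member, 8.0 kcal/mol, are about the same.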